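As drawn, `COC(=O)[c:5]1c(=O)o[cH:9][cH:7][cH:2]1.C[C:6](Br)=[CH2:4]>>COC(=O)[C@@:5]12C(=O)O[C@@H:9]([CH:7]=[CH:2]1)[C@:6](C)(Br)[CH2:4]2` places the ester group on C5 of the six-membered pyrone ring, next to the ring carbonyl, and the ring oxygen on C9; on the alkene, a bromine and a methyl group both sit on C6, and C4 is a methylene end. The step drawn here, read from left to right, is a Diels-Alder reaction of a 2-pyrone with an alkene. Two bonds form, C5-C4 and C9-C6; C2-C7 rises to a double bond, while C5-C2, C7-C9 and C4-C6 each drop to a single bond.

What should such a change cost? The forecaster reasoned that the ring carbonyl and the ester group would make the pyrone the electrophilic partner. One would expect that polarization to ease the climb. The lost conjugation of the ring and the new quaternary carbons at C5 and C6 should cost energy. Two sigma bonds replacing two pi bonds should release energy, and the forecaster reasoned that the same two costs would pay part of it back.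

Throughout, energies are given in electronic energy at ωB97M-V/def2-TZVP//B3LYP-D3(BJ)/def2-SVP in the gas phase, unless something else is named, and a barrier is counted from the separated molecules. The calculation gives a barrier of 23.1 kcal/mol in electronic energy above the separated molecules at ωB97M-V/def2-TZVP//B3LYP-D3(BJ)/def2-SVP in the gas phase. The blind forecast of 25.0 kcal/mol for the barrier in electronic energy above the separated molecules at ωB97M-V/def2-TZVP//B3LYP-D3(BJ)/def2-SVP in the gas phase was 1.9 kcal/mol too high, which counts as a hit.

That count is one of two for the same saddle point. The other starts from the minimum at the reactant end of the path, where the two partners stand together as a complex. Counted from there, the climb comes out as a barrier of 30.4 kcal/mol in electronic energy above the complex of the two partners at ωB97M-V/def2-TZVP//B3LYP-D3(BJ)/def2-SVP in the gas phase. Counted from the complex of the two partners the barrier in electronic energy at B3LYP-D3(BJ)/def2-SVP in the gas phase is 9.7 kcal/mol higher than counted from the separated molecules. Keep basis-set superposition in mind: with a double-zeta basis, partners that sit close use each other's basis functions, so the complex and the saddle point both come out a few kcal/mol too low relative to the separated molecules.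

The next thing to vary is the level of theory. Keeping the structures of the saddle point and of the minima on both sides as B3LYP-D3(BJ)/def2-SVP gave them, the barrier in electronic energy above the separated molecules in the gas phase is 18.6 kcal/mol at B3LYP-D3(BJ)/def2-SVP, 23.3 kcal/mol at B3LYP-D3(BJ)/def2-TZVP, 20.0 kcal/mol at M06-2X/6-31G(d), 26.8 kcal/mol at ωB97X-D/def2-TZVP and 23.1 kcal/mol at ωB97M-V/def2-TZVP. Taken one at a time, in electronic energy in the gas phase, the change from B3LYP-D3(BJ)/def2-SVP to B3LYP-D3(BJ)/def2-TZVP//B3LYP-D3(BJ)/def2-SVP raises the barrier, counted from the separated molecules, by 4.7 kcal/mol. In the second comparison, in electronic energy in the gas phase, the change from B3LYP-D3(BJ)/def2-SVP to M06-2X/6-31G(d)//B3LYP-D3(BJ)/def2-SVP raises the barrier, counted from the separated molecules, by 1.4 kcal/mol. In the third, in electronic energy in the gas phase, the change from B3LYP-D3(BJ)/def2-SVP to ωB97X-D/def2-TZVP//B3LYP-D3(BJ)/def2-SVP raises the barrier, counted from the separated molecules, by 8.2 kcal/mol.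

The step leads to the bicyclic lactone `COC(=O)[C@]12C=C[C@H](OC1=O)[C@](C)(Br)C2`. The path closes with a reaction energy in electronic energy between the minima at the two ends of the path at ωB97M-V/def2-TZVP//B3LYP-D3(BJ)/def2-SVP in the gas phase that comes to -22.8 kcal/mol. The same two minima show a reaction energy in electronic energy between the minima at the two ends of the path at B3LYP-D3(BJ)/def2-SVP in the gas phase that comes to -14.9 kcal/mol. The two sides also have a reaction energy in electronic energy between the separate, relaxed molecules of the two sides at ωB97M-V/def2-TZVP//B3LYP-D3(BJ)/def2-SVP in the gas phase that comes to -30.1 kcal/mol. The blind forecast of -23.0 kcal/mol for the reaction energy in electronic energy between the separate, relaxed molecules of the two sides at ωB97M-V/def2-TZVP//B3LYP-D3(BJ)/def2-SVP in the gas phase was 7.1 kcal/mol too high.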